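I start with what is drawn. The reactant is `Clc1cccc([C:8]2=[CH:2][CH2:4][S:5][CH:3]=[CH:9]2)c1`, a six-membered ring holding one sulfur atom. S5 sits between C4 and C3. C4 is the saturated ring carbon, and C2 is its other neighbour. C3 is doubly bonded to C9. C8 carries the chlorophenyl group and is doubly bonded to C2. C9 is singly bonded to C8. Here is the whole step with its labels: `Clc1cccc([C:8]2=[CH:2][CH2:4][S:5][CH:3]=[CH:9]2)c1>>Clc1cccc(/[C:8]([CH:2]=[CH2:4])=[CH:9]/[CH:3]=[S:5])c1`. I read the changes off both sides. S5-C4 breaks. S5-C3, C4-C2 and C8-C9 each rise to a double bond. C2-C8 and C9-C3 each drop to a single bond.

As drawn, from left to right, this step is a six-electron ring opening of a 2H-thiopyran, in which the bond from sulfur to the saturated ring carbon breaks, to an open-chain thiocarbonyl compound with a cis middle double bond.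

What should that cost? The forecaster reasoned that a sulfur-carbon single bond is traded for a weak carbon-sulfur pi bond. It argued that poor orbital overlap makes that pi bond weak. The open chain should therefore lie above the ring. The forecaster thought the extended conjugation of the chain would be a minor gain. The forecaster expected the chlorophenyl group on C8 to change little, since it stays conjugated with a double bond on both sides. For the barrier, the soft sulfur should lower the cost. The forecaster reasoned that an uphill product should raise it again.

I want a height for the climb now. Unless something else is named, barriers are counted from the reactant at its lowest located minimum and given in electronic energy, in the gas phase, at ωB97M-V/def2-TZVP//B3LYP-D3(BJ)/def2-SVP. For this saddle point, the calculation finds a 31.0 kcal/mol barrier above the reactant at its lowest located minimum, in electronic energy at ωB97M-V/def2-TZVP//B3LYP-D3(BJ)/def2-SVP in the gas phase. The blind forecast of 31.0 kcal/mol for the barrier in electronic energy above the reactant at its lowest located minimum at ωB97M-V/def2-TZVP//B3LYP-D3(BJ)/def2-SVP in the gas phase proved exactly right, which counts as a hit.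

Where does the count start? The minimum at the reactant end of the path is a starting point of its own. Counted from there, the saddle point stands at a 31.0 kcal/mol barrier above the minimum at the reactant end of the path, in electronic energy at ωB97M-V/def2-TZVP//B3LYP-D3(BJ)/def2-SVP in the gas phase.

Next I keep the structures and change the level. The barrier in electronic energy above the reactant at its lowest located minimum in the gas phase, always with the saddle point and the minima on both sides as optimised at B3LYP-D3(BJ)/def2-SVP, comes to 22.9 kcal/mol at B3LYP-D3(BJ)/def2-SVP, 23.4 kcal/mol at B3LYP-D3(BJ)/def2-TZVP, 29.2 kcal/mol at ωB97X-D/def2-SVP and 31.0 kcal/mol at ωB97M-V/def2-TZVP. I compare two of these with the level of the geometry. With B3LYP-D3(BJ)/def2-SVP as the reference, B3LYP-D3(BJ)/def2-TZVP//B3LYP-D3(BJ)/def2-SVP moves the barrier, counted from the reactant at its lowest located minimum, by no more than 0.5 kcal/mol, in electronic energy in the gas phase: the two values count as about the same. The second comparison is this one: with B3LYP-D3(BJ)/def2-SVP as the reference, ωB97X-D/def2-SVP//B3LYP-D3(BJ)/def2-SVP gives a barrier, counted from the reactant at its lowest located minimum, that is 6.3 kcal/mol higher, in electronic energy in the gas phase.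

Last I swap the medium. At B3LYP-D3(BJ)/def2-SVP, in electronic energy, a conductor-like polarizable continuum model of acetonitrile in place of the gas phase moves the barrier, counted from the reactant at its lowest located minimum, by 0.1 kcal/mol: the two values count as about the same. At B3LYP-D3(BJ)/def2-SVP, in electronic energy, the SMD (solvation model based on density) continuum model of acetonitrile in place of the gas phase moves the barrier, counted from the reactant at its lowest located minimum, by 0.1 kcal/mol: the two values count as about the same. Two more settings remain. At B3LYP-D3(BJ)/def2-SVP, in electronic energy, a conductor-like polarizable continuum model of toluene in place of the gas phase moves the barrier, counted from the reactant at its lowest located minimum, by 0.0 kcal/mol: the two values count as about the same. At B3LYP-D3(BJ)/def2-SVP, in electronic energy, the SMD (solvation model based on density) continuum model of toluene in place of the gas phase moves the barrier, counted from the reactant at its lowest located minimum, by 0.0 kcal/mol: the two values count as about the same.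

Now I ask where the step leads. The path spans a 26.8 kcal/mol reaction energy between the minima at the two ends of the path, in electronic energy at ωB97M-V/def2-TZVP//B3LYP-D3(BJ)/def2-SVP in the gas phase. The same path carries a 21.1 kcal/mol reaction energy between the minima at the two ends of the path, in electronic energy at B3LYP-D3(BJ)/def2-SVP in the gas phase. The step comes with a 19.8 kcal/mol reaction energy between the reactant and the product, each at its lowest located minimum, in electronic energy at ωB97M-V/def2-TZVP//B3LYP-D3(BJ)/def2-SVP in the gas phase. The blind forecast of 13.0 kcal/mol for the reaction energy in electronic energy between the reactant and the product, each at its lowest located minimum at ωB97M-V/def2-TZVP//B3LYP-D3(BJ)/def2-SVP in the gas phase proved 6.8 kcal/mol too low.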